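Let us start with the drawing on the board: `[CH:2]#[N+:9][CH2-:4].C/[CH:5]=[N:3]/c1ccc(OC(F)(F)F)cc1>>C[C@H:5]1[CH:2]=[N:9][CH2:4][N:3]1c1ccc(OC(F)(F)F)cc1`. On the left-hand partner, C2 bears a single hydrogen, and C4 is a methylene end with the formal negative charge; the formal positive charge stands on N9, between them. On the right-hand partner, C5 carries a methyl group and a hydrogen and is doubly bonded to N3. N3 carries the aromatic ring, with the trifluoromethoxy group para to it. Two bonds form, C2-C5 and C4-N3, while C2-N9 drops from a triple to a double bond and C5-N3 drops to a single bond. The product as drawn holds a five-membered ring.

As drawn, from left to right, this step is a 1,3-dipolar cycloaddition of a nitrile ylide to an imine.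

We now have one saddle point to talk about. How high is it? Which kind of energy do we quote for it, and from which starting point do we count?

We fix a convention: unless something else is named, barriers are counted from the separated molecules and given in electronic energy, in the gas phase, at ωB97M-V/def2-TZVP//B3LYP-D3(BJ)/def2-SVP. The calculation gives a 3.9 kcal/mol barrier at ωB97M-V/def2-TZVP//B3LYP-D3(BJ)/def2-SVP in the gas phase, in electronic energy, above the separated molecules.

Now we walk through the kinds of energy, one rung at a time. Zero-point energy is our next rung, and there we have a 5.7 kcal/mol barrier at ωB97M-V/def2-TZVP//B3LYP-D3(BJ)/def2-SVP in the gas phase, in electronic energy with zero-point energy, above the separated molecules. Enthalpy comes next, with a 5.0 kcal/mol barrier at ωB97M-V/def2-TZVP//B3LYP-D3(BJ)/def2-SVP in the gas phase, in enthalpy, above the separated molecules. Free energy brings us to a 17.9 kcal/mol barrier at ωB97M-V/def2-TZVP//B3LYP-D3(BJ)/def2-SVP in the gas phase, in free energy (harmonic, 1 atm), above the separated molecules.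

What about the soft vibrations? The treatment of low modes after Grimme gives each vibration an entropy between that of a harmonic oscillator and that of a free rotor, nearer the rotor the softer the vibration, while zero-point energy and enthalpy stay harmonic. Treated that way, we arrive at an 18.4 kcal/mol barrier at ωB97M-V/def2-TZVP//B3LYP-D3(BJ)/def2-SVP in the gas phase, in free energy (low modes after Grimme, 1 atm), above the separated molecules.

The standard state is our last rung. With the harmonic treatment we have a 16.0 kcal/mol barrier at ωB97M-V/def2-TZVP//B3LYP-D3(BJ)/def2-SVP in the gas phase, in free energy (harmonic, 1 M), above the separated molecules. With the low modes after Grimme we have a 16.5 kcal/mol barrier at ωB97M-V/def2-TZVP//B3LYP-D3(BJ)/def2-SVP in the gas phase, in free energy (low modes after Grimme, 1 M), above the separated molecules.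

So far every count has started from the separated molecules. The two partners also form a complex, and that minimum is a second zero. From there we read a 10.2 kcal/mol barrier at ωB97M-V/def2-TZVP//B3LYP-D3(BJ)/def2-SVP in the gas phase, in electronic energy, above the complex of the two partners. Its free-energy counterpart is a 13.7 kcal/mol barrier at ωB97M-V/def2-TZVP//B3LYP-D3(BJ)/def2-SVP in the gas phase, in free energy (harmonic, 1 M), above the complex of the two partners.

How far apart do the two zeros lie? Counted from the complex of the two partners the barrier in electronic energy at B3LYP-D3(BJ)/def2-SVP in the gas phase is 7.4 kcal/mol higher than counted from the separated molecules. One caution: in a basis of this size each partner borrows the other's basis functions once the two are close, which lowers the complex and the transition state by a few kcal/mol against the separated molecules (basis-set superposition).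

Where does the step lead?

The step shows a reaction energy of -56.9 kcal/mol at B3LYP-D3(BJ)/def2-SVP in the gas phase, in electronic energy, between the minima at the two ends of the path.

We also find a reaction energy of -61.7 kcal/mol at ωB97M-V/def2-TZVP//B3LYP-D3(BJ)/def2-SVP in the gas phase, in electronic energy, between the minima at the two ends of the path.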